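The opening question on seeing the drawn step, `C[Si:6](C)(c1ccc(Cl)cc1)[CH2:3][C:8]#[N:7]>>C[Si:6](C)(c1ccc(Cl)cc1)[N:7]=[C:8]=[CH2:3]`, is what leaves, and nothing does. The forecaster reasoned from that absence that the step should be intramolecular and concerted. As drawn, from left to right, this step is a 1,3 shift of silicon from carbon to nitrogen in alpha-silyl nitriles. On the left, Si6 carries two methyl groups, the chlorophenyl ring and C3, and the chain C3-C8-N7 holds a single bond and a triple bond. On the right, the same three groups stay on Si6, which now sits on N7, and the chain holds two cumulated double bonds. Si6-C3 breaks and Si6-N7 forms in the same step, while C3-C8 rises to a double bond and C8-N7 drops to a double bond.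

The forecaster pictured a cyclic arrangement with silicon bridging C3 and N7. It reasoned that silicon would tolerate such five-coordinate bridging far better than carbon, and that this would make the migration accessible. Silicon should then sit between its two partners at the saddle point. The forecaster concluded that the transition state would be neither early nor late but central. The breaking bond to C3 would be stretched beyond its normal length, and the forming bond to N7 would stay somewhat longer than a normal silicon-nitrogen single bond. The forecaster argued that the chlorophenyl group should help the incoming nitrogen lone pair bind, and that the barrier should ease slightly for it. It judged that effect to be modest. The forecaster reasoned that a cyclic passage of a silyl group would demand partial bond breaking, and it concluded that the barrier would be set by that cost.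

The calculation can now be taken one bond at a time, beginning with the bond that is lost. The path starts from Si6-C3 measuring 1.93 Å at the reactant end of the path, and the optimised saddle structure has Si6-C3 measuring 2.50 Å at the transition state. The forecast of 2.35 Å for Si6-C3 turned out 0.15 Å too short, which counts as a hit. For the new bond, the reference is Si6-N7 measuring 1.77 Å at the product end of the path, and the calculation has Si6-N7 measuring 2.28 Å at the transition state. The forecast of 2.10 Å for Si6-N7 turned out 0.18 Å too short.

A second measure comes next. By bond order is meant the Wiberg bond order in the IAO basis, by charge the IAO charge, at B3LYP-D3(BJ)/def2-SVP. Around silicon, the structure carries a bond order of 0.21 for Si6-N7 at the transition state and a bond order of 0.21 for Si6-C3. Along the chain, the same structure has a bond order of 1.34 for C3-C8 and a bond order of 2.32 for C8-N7. Set against the two ends of the path, Si6-C3 has made 76% of its change in bond order, and Si6-N7 has made 24% of its change in bond order. Si6-C3 is further along than Si6-N7 at the transition state. On average the two forming and breaking bonds stand at 50% of their change in bond order at the transition state. As to where the saddle point lies on the path, the blind forecast that the transition state would be central holds: the saddle point is central.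

What remains is the cost of the step. Unless something else is named, an energy here is a free energy (harmonic, 1 atm) at B3LYP-D3(BJ)/def2-TZVP on geometries from B3LYP-D3(BJ)/def2-SVP in the gas phase and a barrier is counted from the minimum at the reactant end of the path. Between reactant and product, the calculation has a reaction energy that comes to 4.4 kcal/mol between the minima at the two ends of the path, in free energy (harmonic, 1 atm) at B3LYP-D3(BJ)/def2-TZVP//B3LYP-D3(BJ)/def2-SVP in the gas phase. The passage over the transition state costs a barrier of 51.3 kcal/mol above the minimum at the reactant end of the path, in free energy (harmonic, 1 atm) at B3LYP-D3(BJ)/def2-TZVP//B3LYP-D3(BJ)/def2-SVP in the gas phase. The blind forecast of 35.0 kcal/mol for the barrier in free energy (harmonic, 1 atm) above the minimum at the reactant end of the path at B3LYP-D3(BJ)/def2-TZVP//B3LYP-D3(BJ)/def2-SVP in the gas phase turned out 16.3 kcal/mol too low.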